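`CC(=O)c1cc[n:2]cc1.C[C:7](=[O:4])[O:3][OH:6]`

Take four bonds, N2-O6, H6-O4, O6-H6 and O6-O3: which of them have to be made, and which broken? You can read that off the drawing: `CC(=O)c1cc[n:2]cc1.C[C:7](=[O:4])[O:3][OH:6]>>CC(=O)c1cc[n+:2]([O-:6])cc1.C[C:7]([OH:4])=[O:3]`. The step drawn here, read from left to right, is an oxidation of a pyridine at nitrogen to its N-oxide by a peracid.

On the left you have two molecules. The pyridine is a six-membered ring with N2 as its one nitrogen, bonded to two ring carbons and carrying no hydrogen; an acetyl group stands on the ring carbon opposite N2. The peracid is peracetic acid: C7 carries a methyl group, a double bond to O4 and a single bond to O3, and O3 is bonded to O6, which carries H6. What is new on the right? N2-O6 forms and H6-O4 forms. What is gone? O6-H6 breaks and O6-O3 breaks. O6 passes from O3 to N2, and H6 passes from O6 to O4. At C7, O3-C7 rises to a double bond and C7-O4 drops to a single bond. And what stands on the right? One product is the oxidised pyridine, where N2 bears a formal plus charge and O6, bonded to N2 alone, a formal minus charge. The other is acetic acid, with O3 as its carbonyl oxygen and O4 as its hydroxyl oxygen, carrying H6.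

Each reaction energy is taken between the separate, relaxed molecules of the two sides; all energies are electronic energies in the gas phase; both levels are run on one set of geometries, from B3LYP-D3(BJ)/def2-SVP. The reaction energy of this step is -28.3 kcal/mol at B3LYP-D3(BJ)/def2-SVP, -27.3 kcal/mol at B3LYP-D3(BJ)/def2-TZVP; the shift is +1.0 kcal/mol. Within the class, over 58 counted steps, shifts run from +0.8 kcal/mol to +1.5 kcal/mol in eight cases of ten, with a median of +0.9 kcal/mol; among those counted, this step lies inside that span. With a further step of this class in hand, add 0.9 kcal/mol to its reaction energy at B3LYP-D3(BJ)/def2-SVP to estimate the one at B3LYP-D3(BJ)/def2-TZVP, allowing 0.6 kcal/mol, as far as that span reaches from the median; the margin tells how well the one level can stand in for the other in this class, not how accurate either is. For this step the rule yields -28.3 kcal/mol plus 0.9 kcal/mol, that is -27.4 kcal/mol, where B3LYP-D3(BJ)/def2-TZVP gives -27.3 kcal/mol; the difference, 0.1 kcal/mol, is inside the margin.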